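The reactant side is a single molecule: a carbon that carries an imine nitrogen with its hydrogen, a methoxy group and a cyanate group bound through oxygen. The whole step reads `[H]/N=[C:1](\[O:5][C:4]#[N:7])[O:9]C>>C[O:9][N+:7]#[C-:4].N=[C:1]=[O:5]`. On the product side stand methyl isocyanate's oxygen-linked relative, an isocyanide bound to methoxy oxygen, and the imine of carbon dioxide. O9-N7 forms, while O5-C4 and C1-O9 both break.

For the two fragments, at the product end of the path the product molecules lie side by side in one complex.

The IAO charges on the labelled atoms, at B3LYP-D3(BJ)/def2-SVP, in e, each at the reactant end of the path, at the transition state and at the product end: C4 0.30, -0.01, -0.14; O5 -0.27, -0.33, -0.32; C1 0.52, 0.49, 0.52; O9 -0.31, -0.11, -0.20; N7 -0.28, -0.14, 0.05.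

C4 is the carbon of the cyano group, held between the cyanate oxygen and the triply bonded nitrogen, and it ends as the terminal carbon of the isocyanide. In the calculation, on the way to the transition state C4 has become more negative by 0.31 e: the largest such shift among the labelled atoms.

O9 is the methoxy oxygen, which keeps its methyl group throughout and exchanges the central carbon for the cyano nitrogen as its other neighbour. By the computed charges, the largest shift toward positive charge among the labelled atoms on the way to the transition state is O9's: 0.20 e.

Summed without regard to sign, the charge on the labelled atoms is smaller at the transition state than at either end of the path.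

Once more in the order reactant end of the path, transition state, product end, the bonds that change have these Wiberg orders (IAO basis, at B3LYP-D3(BJ)/def2-SVP): O9-N7 0.01, 0.90, 1.06; O5-C4 1.13, 0.53, 0.00; C1-O9 1.11, 0.51, 0.00; C1-O5 0.90, 1.46, 1.94.

The methoxy oxygen meets the nitrogen end of the cyano group in O9-N7, and the cyano carbon parts from the cyanate oxygen in O5-C4. Along the computed path, at the transition state O9-N7, which forms, has gone through 85% of its change in bond order, the most among the bonds that form or break, and O5-C4, which breaks, through 53%, the least.

The Wiberg orders of an atom's own changing bonds, summed at the reactant end of the path, then at the transition state, then at the product end: O9 (O9-N7 and C1-O9): 1.12, 1.41, 1.06, with its highest value at the transition state.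

For the passage of the methoxy group from the central carbon to the cyano nitrogen, the calculation finds a 90.0 kcal/mol barrier in electronic energy above the minimum at the reactant end of the path at ωB97M-V/def2-TZVP//B3LYP-D3(BJ)/def2-SVP in the gas phase.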